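`CO[C:8]1=[C:9](COC(C)=O)[CH2:6][N:4]=[N:2][CH2:3]1`

A methoxy group sits on C8 and an acetoxymethyl group on C9, with C8 bonded to the methylene carbon C3 and C9 to the methylene carbon C6, in the reaction `CO[C:8]1=[C:9](COC(C)=O)[CH2:6][N:4]=[N:2][CH2:3]1>>CO[C:8]([C:9](COC(C)=O)=[CH2:6])=[CH2:3].[N:4]#[N:2]`. As drawn, from left to right, this step is a retro-Diels-Alder loss of dinitrogen from a 3,6-dihydropyridazine to a diene. The reactant is a six-membered ring of C3, C8, C9, C6, N4 and N2, with one double bond between C8 and C9 and another between N2 and N4. Each nitrogen carries one ring carbon: N2 is bonded to C3, and N4 to C6. C3 and C6 each bear two hydrogens and no other substituent. In the acetoxymethyl group, a methylene carbon on C9 is linked through oxygen to an acetyl group. The product side holds two molecules. One is dinitrogen, built from N2 and N4. The other is an open-chain diene with C3 and C6 as its methylene ends and C8 and C9 as its inner carbons. The bonds C6-N4 and C3-N2 break, and neither of the two separating fragments keeps a link to the other. C6-C9 rises to a double bond, and C8-C3 rises to a double bond. C9-C8 drops to a single bond. N2-N4 becomes a triple bond. By reaction energy is meant the difference between the separate, relaxed molecules of the two sides; all energies are electronic energies in the gas phase; the geometries come from B3LYP-D3(BJ)/def2-SVP and stay the same at both levels. From B3LYP-D3(BJ)/def2-SVP to ωB97M-V/def2-TZVP this step's reaction energy goes from -32.5 kcal/mol to -38.6 kcal/mol; that is a shift of -6.1 kcal/mol. In this class, with 345 steps counted, the shift has its median at -5.0 kcal/mol; -6.5 kcal/mol to -3.4 kcal/mol holds eight of ten; this step, one of those counted, lies inside that span. On a further step of the class, take 5.0 kcal/mol off the value at B3LYP-D3(BJ)/def2-SVP, and the result estimates that step's reaction energy at ωB97M-V/def2-TZVP, allowing 1.6 kcal/mol, that span's farthest reach from its median; that margin is on the change of level alone. For this step the rule yields -32.5 kcal/mol less 5.0 kcal/mol, that is -37.5 kcal/mol; the value computed at ωB97M-V/def2-TZVP is -38.6 kcal/mol, 1.1 kcal/mol away, inside the margin.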